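`C/[N:7]=[C:5](N)\[C:9](N)=[CH:2]\N`

Both members carry the same four reacting atoms, N7, C5, C9 and C2, drawn for the hydrogen member as `C/[N:7]=[C:5](N)\[C:9](N)=[CH:2]\N` and for the methyl member as `C/[N:7]=[C:5](N)\[C:9](N)=[C:2](/C)N`. N7 bears a methyl group, while C5, C9 and C2 each bear an amino group. In the products, `C[N:7]1[CH:2](N)[C:9](N)=[C:5]1N` and `C[N:7]1[C:2](C)(N)[C:9](N)=[C:5]1N`, the new bond C2-N7 closes a ring of four atoms. C9-C2 drops to a single bond, C5-C9 rises to a double bond, and C5-N7 drops to a single bond. The one group that varies sits on C2, an atom that takes on a new bond: a hydrogen in one member, a methyl group in the other.

From the structures alone, the forecaster reasoned that an alkyl group on C2 would stabilise the unsaturated reactant. It reasoned further that the methyl group would have to swing past neighbouring amino groups and toward the methyl group on N7 as the ring closes. The forecaster thought that any electronic help from the methyl group would be cancelled by the amino group on the same carbon. The hydrogen member was therefore expected to have the lower barrier.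

A convention is needed for the energies: unless something else is named, an energy here is an electronic energy at B3LYP-D3/TZVP in the gas phase, and a barrier is counted from the reactant as the data set optimised it on its own. The energies are the RGD1 data set's own, at B3LYP-D3/TZVP; the set assigned each saddle point to its reaction with a trained classifier and reports no path followed from any of them at a DFT level; bond orders and charges are ours, at B3LYP-D3(BJ)/def2-SVP on the data set's geometries. On the two barriers: the blind forecast that the hydrogen member would have the lower barrier does not hold: the barrier in electronic energy at B3LYP-D3/TZVP in the gas phase (above the reactant as the data set optimised it on its own) for the hydrogen member, 43.7 kcal/mol, and that for the methyl member, 44.2 kcal/mol, are about the same. The calculation also puts the gap into one figure: the barrier in electronic energy at B3LYP-D3/TZVP in the gas phase (above the reactant as the data set optimised it on its own) of the methyl member and that of the hydrogen member lie 0.5 kcal/mol apart, which counts as about the same.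

The two saddle points may now be placed side by side, for which a second convention applies: charges are IAO charges and bond orders are Wiberg bond orders in the IAO basis, at B3LYP-D3(BJ)/def2-SVP on the data set's geometries. The varied group stands on C2. The bond to ask about next is C2-N7, where the calculation finds that the share of its change in bond order that C2-N7 has made at the transition state of the hydrogen member, 46%, is larger than that at the transition state of the methyl member, 40%. As to position, the transition state is central in both members. On the substituted carbon itself, the calculation finds that the charge on C2 at the transition state of the hydrogen member, 0.05 e, is more negative than that at the transition state of the methyl member, 0.21 e. Its bonding partner appears as N7 with a charge of -0.43 e at the transition state of the hydrogen member and as N7 with a charge of -0.45 e at the transition state of the methyl member. What remains is the energy of the ring against the open chain, and the calculation gives that the reaction energy in electronic energy at B3LYP-D3/TZVP in the gas phase (between the molecules of the two sides, each as the data set optimised it on its own) for the methyl member, 26.5 kcal/mol, is higher than that for the hydrogen member, 25.0 kcal/mol.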